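`CC/[CH:7]=[N+:5](/C)[CH2-:6].Br[C:3]#[CH:4]`

What happens to the ring closure with the bromoalkyne when the ethyl group on C7 of the ylide is replaced by an acetyl group?

Let us begin with the drawings. The ethyl member runs as `CC/[CH:7]=[N+:5](/C)[CH2-:6].Br[C:3]#[CH:4]>>CC[C@H:7]1[N:5](C)[CH2:6][C:3](Br)=[CH:4]1`, and the acetyl member runs as `C/[N+:5]([CH2-:6])=[CH:7]/[C:1](C)=[O:9].Br[C:3]#[CH:4]>>C[N:5]1[CH2:6][C:3](Br)=[CH:4][C@H:7]1[C:1](C)=[O:9]`. In both, N5 carries a methyl group and two carbon ends, and it bears the formal positive charge. C6 is a bare methylene end with a formal negative charge. C7 is the other end, double-bonded to N5, and it holds the group that varies. In the acetyl member that group is joined through its carbonyl carbon C1, which bears O9 and a methyl group. The alkyne is alike in both: C3 holds the bromine and C4 a hydrogen. Two bonds form, C7-C4 and C6-C3. The product is a five-membered ring. The change sits directly on an atom that gains a bond.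

What could one foresee from this alone? The forecaster reasoned that the acetyl group would draw the negative charge of the ylide into its carbonyl. That should lower the donor orbital of the ylide and weaken its pairing with the alkyne. The forecaster expected C7 to give up this conjugation as it takes on its new bond to C4. The separated acetyl ylide would also start out stabilised, and that would push up a barrier counted from the separated molecules. An ethyl group should only raise the donor orbital slightly. The forecaster concluded that the ethyl member would have the lower barrier, and it guessed a size for the gap.

A word on the energies: unless something else is named, barriers are counted from the separated molecules and given in electronic energy, in the gas phase, at ωB97M-V/def2-TZVP//B3LYP-D3(BJ)/def2-SVP. The blind forecast that the ethyl member would have the lower barrier holds: the barrier in electronic energy above the separated molecules at ωB97M-V/def2-TZVP//B3LYP-D3(BJ)/def2-SVP in the gas phase for the ethyl member, 0.3 kcal/mol, is lower than that for the acetyl member, 5.1 kcal/mol. In the calculation, the barrier in electronic energy above the separated molecules at ωB97M-V/def2-TZVP//B3LYP-D3(BJ)/def2-SVP in the gas phase of the ethyl member lies 4.8 kcal/mol below that of the acetyl member. As to the size of that difference, the blind forecast of 3.0 kcal/mol for the gap by which the ethyl member would lie below the other, both barriers taken in electronic energy above the separated molecules at ωB97M-V/def2-TZVP//B3LYP-D3(BJ)/def2-SVP in the gas phase, came out 1.8 kcal/mol too small, which counts as a hit.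

Now look at the two transition states, and bear in mind that the bond orders are of Wiberg's kind, in the IAO basis and the charges are IAO charges, at B3LYP-D3(BJ)/def2-SVP. The transition state of the acetyl member is s-cis: O9 stands on the same side of the bond C1-C7 as the double bond C7-N5. The group was changed on C7. The bonds to ask about are the forming ones, C7-C4 and C6-C3. The transition state is early in both members, and the mean share of their change in bond order that the two forming bonds have made at the transition state of the ethyl member, 13%, is smaller than that at the transition state of the acetyl member, 20%. For the ethyl member taken alone, at the transition state of the ethyl member, C6-C3 and C7-C4 are about equally far along. How evenly do the two bonds change? The synchronicity at the transition state of the ethyl member, 0.91, is larger than that at the transition state of the acetyl member, 0.82.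

Next, the charges. On C7, the atom that bears the group, the charge on C7 at the transition state of the acetyl member, -0.19 e, is more negative than that at the transition state of the ethyl member, -0.15 e. At C4, the acetyl member shows -0.24 e on C4 at the transition state of the acetyl member, and the ethyl member shows -0.26 e on C4 at the transition state of the ethyl member. At C3, the charge on C3 at the transition state of the acetyl member, -0.20 e, and that at the transition state of the ethyl member, -0.20 e, are about the same.

Where does the step end? The reaction energy in electronic energy between the separate, relaxed molecules of the two sides at ωB97M-V/def2-TZVP//B3LYP-D3(BJ)/def2-SVP in the gas phase for the acetyl member, -78.1 kcal/mol, is higher than that for the ethyl member, -93.5 kcal/mol. For a second energy on the barriers, the barrier in electronic energy above the separated molecules at B3LYP-D3(BJ)/def2-SVP in the gas phase for the ethyl member, -2.5 kcal/mol, is lower than that for the acetyl member, 1.8 kcal/mol.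

One atom remains, the methylene end C6 that forms C6-C3. The charge on C6 at the transition state of the acetyl member, -0.20 e, is more positive than that at the transition state of the ethyl member, -0.34 e. Does the charge on C6 go along with the barrier in this pair?

In this pair the lower barrier in electronic energy above the separated molecules at ωB97M-V/def2-TZVP//B3LYP-D3(BJ)/def2-SVP in the gas phase goes with the more negative charge on C6 at the transition state.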